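The bonds that have to be broken can be read from the labels in `C[n:3]1[n:9][n:1][c:4](-c2ccccc2-c2cccc(F)c2)[n:7]1>>C[N-:3][N+:7]#[C:4]c1ccccc1-c1cccc(F)c1.[N:9]#[N:1]`: C4-N1 breaks, N3-N9 breaks, and no bond forms between atoms that were apart. As drawn, from left to right, this step is a loss of dinitrogen from a 2,5-disubstituted tetrazole to a nitrile imine. The starting molecule is a five-membered ring of four nitrogens and one carbon. Walking round it from the nitrogen with the methyl group gives N3, N9, N1, C4, N7 and back to N3. Two ring atoms carry substituents. N3 holds the methyl group. C4 holds a benzene ring, and the ortho position of that benzene ring holds a second benzene ring, with a fluorine meta to the link between the two rings. N9, N1 and N7 carry no substituent. N9 and N1 are neighbours in the ring, and the two bonds that break are the two that tie this pair to the rest: N3-N9 on the side of the methyl-bearing nitrogen, C4-N1 on the side of the aryl-bearing carbon. N9 and N1 leave as one unit, and the other three ring atoms stay joined as an open chain in the order N3, N7, C4. One molecule stands on the left of the arrow, two on the right. One product is dinitrogen, `[N:9]#[N:1]`, with N9-N1 drawn as a triple bond. The other is `C[N-:3][N+:7]#[C:4]c1ccccc1-c1cccc(F)c1`, with C4-N7 drawn as a triple bond, a formal positive charge on N7 and a formal negative charge on N3. The methyl group, the fluorine and both benzene rings are the same on both sides of the arrow. B3LYP-D3(BJ)/def2-SVP, gas phase, for energies, geometries and harmonic frequencies alike; in this class one molecule passes through the saddle point, and both barriers count from the reactant at its lowest located minimum. The energy that vibrations keep at absolute zero, the zero-point energy, differs between starting point and saddle point: that difference is added. 41.9 kcal/mol in electronic energy, 38.3 kcal/mol with zero-point energy: a correction of -3.6 kcal/mol. Over 197 counted reactions of the class: a median of -3.7 kcal/mol, -3.9 kcal/mol to -3.6 kcal/mol for four in five. What to try on a further reaction of the class: take off 3.7 kcal/mol, allow a margin of 0.2 kcal/mol; at least four cases in five stayed inside that. Here: 38.2 kcal/mol with the median correction, 38.3 kcal/mol by the calculation: 0.1 kcal/mol apart, inside the margin.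

How often such an estimate holds was counted on some computed cases of the class; for further cases it may hold less often.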